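Student: How far apart do the barriers of this step lie between two kinds of calculation on one set of geometries, and what should I allow for on a next step of its kind?

Tutor: Begin with the drawing, `[H]/[N:9]=[CH:1]\C=C.[H]/N=[CH:4]\[NH:8]C>>[H]/N=[CH:4]\[CH:1](C=C)[NH:9][NH:8]C`: a vinyl group sits on C1, and a methyl group sits on N8. What changes in this step is this: a carbon-carbon bond forms, a nitrogen-nitrogen bond forms, a carbon-nitrogen bond breaks and a carbon-nitrogen double bond becomes a single bond; the class of this step holds steps that start from two molecules, taken from a public data set and computed anew, that share one pattern of such changes with it. Membership goes by the changing bonds and by which of them share an atom, not by what else the molecules bear; the largest member has 10 non-hydrogen atoms.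

One molecule is an open chain of four heavy atoms, where N9 carries one hydrogen and a double bond to C1, and C1 carries one hydrogen beside its vinyl group. The other molecule has C4 between two nitrogens: a double bond runs to a nitrogen carrying one hydrogen, and a single bond runs to N8, which carries one hydrogen beside its methyl group. C4 also carries one hydrogen. C4-C1 forms and joins the two molecules, N8-N9 forms, N8-C4 breaks, and C1-N9 drops to a single bond. At the saddle point the reacting atoms C1, N9, N8 and C4 form a ring of four atoms. In the product C1 bears C4, N9, the vinyl group and one hydrogen, C4 bears C1 where N8 stood, and the new nitrogen pair N9 and N8 ends in the methyl group.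

Gas phase, electronic energies, barriers from the separated molecules; the geometries come from B3LYP-D3(BJ)/def2-SVP. The barrier of this step: 75.4 kcal/mol at M06-2X/def2-TZVP; 76.1 kcal/mol at ωB97M-V/def2-TZVP; the move, +0.7 kcal/mol. Its class, 44 steps computed alike, has a median of -1.7 kcal/mol for that change, with eight of ten from -2.5 kcal/mol to -0.9 kcal/mol: this step lies over the upper end of that span. In eight of ten or more of these steps the class's median, added to the barrier at M06-2X/def2-TZVP, gave the barrier at ωB97M-V/def2-TZVP to within 0.8 kcal/mol: on a next step of the class computed alike allow for that much. With nothing added this step's barriers at M06-2X/def2-TZVP and at ωB97M-V/def2-TZVP lie 0.7 kcal/mol apart; adding the median gives 73.7 kcal/mol and leaves 2.4 kcal/mol: outside the allowance; here the barrier at M06-2X/def2-TZVP taken as it is lies nearer than the sum. The 44 steps counted include this step.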